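A: The problem as it is set: take the step `C/[CH:4]=[C:7](/N)[NH:1][C:3]#N>>[H]/[N:1]=[C:7](\N)[CH:4](C)[C:3]#N`, in which a cyano group changes its place inside one molecule. What is the barrier, and what is the reaction energy? On the convention of the answer: energies are given in electronic energy at B3LYP-D3/TZVP in the gas phase, unless something else is named, and a barrier is counted from the reactant as the data set optimised it on its own. The energies are the RGD1 data set's own, at B3LYP-D3/TZVP; the set assigned the saddle point to this reaction with a trained classifier and reports no path followed from it at a DFT level; bond orders and charges are ours, at B3LYP-D3(BJ)/def2-SVP on the data set's geometries. The data set lists this step in the opposite direction: the side told here as the reactant is the one that it lists as the product, and the barrier told here is counted from the data set's own energies of the saddle point and of that side.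

B: Begin with the drawings. Which bonds change?

A: In the reactant `C/[CH:4]=[C:7](/N)[NH:1][C:3]#N` the cyano carbon C3 is bonded to N1, which also bears a hydrogen. N1 is bonded to C7, and C7 carries an amino group and a double bond to C4, the carbon with the methyl group. In the product `[H]/[N:1]=[C:7](\N)[CH:4](C)[C:3]#N` the cyano carbon is bonded to C4. So N1-C3 breaks and C4-C3 forms. Within the frame, C4-C7 drops to a single bond and C7-N1 rises to a double bond. Nothing leaves, and the product is one molecule.

B: And the shape of the saddle point?

A: N1, C7, C4 and C3 are the reacting atoms, and they form a ring of four atoms.

B: What would somebody say who sees the drawings alone?

A: A forecaster did just that. The forecaster reasoned that C4 attacks the cyano carbon as a nucleophile while N1 lets go. It thought that the two nitrogens on C7 make C4 a much better nucleophile than a plain alkene carbon. The barrier should therefore be moderate in the forecaster's view, though the tight ring would keep it from being small.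

B: And the distances?

A: The forecaster argued that N1 and C4 lie close to each other in the frame, so that the migrating carbon could not be remote from either. It expected both partial bonds to be long, and it expected the breaking one to be the shorter of the two.

B: Then the geometry. What does the saddle point look like?

A: The calculation gives 1.46 Å for N1-C3 and 1.91 Å for C4-C3 at the transition state. On the breaking bond: the forecast of 1.95 Å for N1-C3 is 0.49 Å longer than the calculated value. On the forming bond: the forecast of 2.10 Å for C4-C3 is 0.19 Å longer than the calculated value.

B: Lengths are one measure. What do the bond orders say?

A: A word on their meaning: bond orders are Wiberg bond orders in the IAO basis and charges are IAO charges, at B3LYP-D3(BJ)/def2-SVP on the data set's geometries. The calculation gives N1-C3 with a bond order of 0.90 at the transition state and C4-C3 with a bond order of 0.49. On how far each has come: N1-C3 has made 25% of its change in bond order, and C4-C3 has made 47% of its change in bond order.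

B: And the two bonds of the frame?

A: There the calculation finds C4-C7 with a bond order of 1.12 and C7-N1 with a bond order of 1.35.

B: Is there a single word for the position of this saddle point?

A: On the average, the two forming and breaking bonds have made 36% of their change in bond order on average. The transition state is early.

B: Where does the charge sit on the three atoms between which the cyano group changes hands?

A: The calculation puts 0.15 e on C3 at the transition state, -0.29 e on C4 and -0.29 e on N1.

B: Now the height, which is what the problem asks for.

A: The calculation gives a barrier of 49.9 kcal/mol in electronic energy at B3LYP-D3/TZVP in the gas phase (above the reactant as the data set optimised it on its own). On the barrier: the blind forecast of 33.0 kcal/mol for the barrier in electronic energy at B3LYP-D3/TZVP in the gas phase (above the reactant as the data set optimised it on its own) lies 16.9 kcal/mol under the calculated value.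

B: And the balance between the two sides?

A: For that the calculation gives a -16.1 kcal/mol reaction energy in electronic energy at B3LYP-D3/TZVP in the gas phase (between the molecules of the two sides, each as the data set optimised it on its own).

B: What of the way back?

A: The back reaction has a reverse barrier in electronic energy at B3LYP-D3/TZVP in the gas phase (above the product as the data set optimised it on its own) that comes to 66.0 kcal/mol.

Answer: a barrier of 49.9 kcal/mol in electronic energy at B3LYP-D3/TZVP in the gas phase (above the reactant as the data set optimised it on its own); a reaction energy of -16.1 kcal/mol in electronic energy at B3LYP-D3/TZVP in the gas phase (between the molecules of the two sides, each as the data set optimised it on its own).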